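Look at the two sides of this step and ask yourself what a person would think who has only the drawings. The forecaster thought at once of a fragmentation read backwards. It reasoned that the reverse of this step would be the insertion of a carbene carrying a methoxy group into a carbon-hydrogen bond next to an ether oxygen.

Let us fix the atoms, so that you can follow. The reactant is `CCO[CH2:5][CH2:9][O:8]C`, a chain with two ether oxygens. C5 and C9 are the two neighbouring carbons in the middle of it; C9 carries H9 and the methoxy oxygen O8, and C5 is joined to the ethoxy oxygen. C5-C9 breaks, C9-H9 breaks, and C5-H9 forms. What remains? On one side `CCO[CH3:5]`, an ordinary ether, and on the other `C[O+:8]=[CH-:9]`, a fragment whose carbon C9 keeps only one hydrogen and O8 as neighbours. The three atoms C5, C9 and H9 make up a three-membered ring at the saddle point, and O8 stands outside that ring.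

How did the reasoning go on from there? The forecaster argued that such insertions should run strongly downhill over a low barrier. It reasoned that donation from the oxygen lone pair would steady the carbene, and that this should soften both the energy released and the hump (a mistake as to the hump, since a steadier carbene faces a higher barrier to insertion). The fragmentation was therefore expected to climb the whole reaction energy and a small hump on top of it. The forecaster thought that the oxygen on C9 would bring the climb down somewhat against a plain hydrocarbon case. From so steep a climb the forecaster concluded that the saddle point should come late, and that it should look like the separated carbene and ether. The forecaster pictured the carbon-carbon bond as largely gone, and it expected H9 to be already close to C5. The old bond from C9 to H9 should by then be substantially stretched, so the forecaster expected the new bond to hydrogen to be the shorter of the two.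

Now to the calculation, and geometry comes before energy. Where does H9 stand at the saddle point? The optimised structure has C5-H9 measuring 1.44 Å at the transition state, against C5-H9 measuring 1.11 Å at the product end of the path. The blind forecast of 1.25 Å for C5-H9 at the transition state came out 0.19 Å too short. And the bond that H9 is leaving? At the start you have C9-H9 measuring 1.11 Å at the reactant end of the path, and the saddle point shows C9-H9 measuring 1.22 Å at the transition state. On this second distance, the forecast of 1.40 Å for C9-H9 came out 0.18 Å too long. The carbon-carbon bond goes from C5-C9 measuring 1.53 Å at the reactant end of the path to C5-C9 measuring 2.34 Å at the transition state.

How high is the pass? A word on conventions is needed here: the level is M06-2X/def2-TZVP//B3LYP-D3(BJ)/def2-SVP in the gas phase and the energies are given in electronic energy, unless something else is named; a barrier is counted from the minimum at the reactant end of the path. The computed climb is an 87.0 kcal/mol barrier in electronic energy above the minimum at the reactant end of the path at M06-2X/def2-TZVP//B3LYP-D3(BJ)/def2-SVP in the gas phase. The blind forecast of 80.0 kcal/mol for the barrier in electronic energy above the minimum at the reactant end of the path at M06-2X/def2-TZVP//B3LYP-D3(BJ)/def2-SVP in the gas phase came out 7.0 kcal/mol too low. The two fragments end at a reaction energy of 66.0 kcal/mol in electronic energy between the minima at the two ends of the path at M06-2X/def2-TZVP//B3LYP-D3(BJ)/def2-SVP in the gas phase.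

How far have the bonds come at the top? One more convention: by bond order is meant the Wiberg bond order in the IAO basis, by charge the IAO charge, at B3LYP-D3(BJ)/def2-SVP. For the bond to the arriving hydrogen, C5-H9 stands at 33% of its change in bond order at the transition state, and for the one it leaves, C9-H9 stands at 33% of its change in bond order. For the carbon skeleton, C5-C9 stands at 51% of its change in bond order. The bond orders say that on average the three forming and breaking bonds stand at 39% of their change in bond order. As to the place of the saddle point on the path, the blind forecast that the transition state would be late does not hold: the transition state is early.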